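Start with the groups around the reacting atoms, as drawn: `CO/[CH:1]=[CH:9]/[CH:5]=[O:4].Clc1ccc([CH:6]=[CH2:7])cc1>>CO[C@@H:1]1[CH:9]=[CH:5][O:4][C@@H:6](c2ccc(Cl)cc2)[CH2:7]1`. What sits where? C1 carries a methoxy group, C5 is the aldehyde carbon with its oxygen O4, C6 carries the chlorinated aryl ring, and C7 is a bare methylene end.

As drawn, from left to right, this step is a hetero-Diels-Alder reaction of a heterodiene with an alkene.

Which bonds must change? C1-C7 forms, and O4-C6 forms. C9-C5 rises to a double bond. C1-C9, C5-O4 and C7-C6 each drop to a single bond. The product is a six-membered ring with an oxygen in it. The transition state here is the exo one.

What would you expect from these structures alone? One might expect the methoxy group on C1 to enrich that end of the chain, but that is probably mistaken: its pi donation goes to C9 and O4, and C1 stays electron-poor. The aryl ring on C6 should stabilise any positive charge building there. The forecaster reasoned that the two ends of the pair were only modestly matched. It reasoned that an uncatalysed pair would have a real barrier to cross. For the overall energy, the forecaster argued that two new sigma bonds and an enol ether double bond would replace three pi bonds. It thought that lost conjugation would cost some stability, but it expected the net result to be clearly exothermic.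

So how high is the barrier? The setting, unless another is named: electronic energy, ωB97M-V/def2-TZVP//B3LYP-D3(BJ)/def2-SVP, the gas phase, with a barrier measured from the separated molecules. On that count, the calculation arrives at a barrier of 26.2 kcal/mol above the separated molecules, in electronic energy at ωB97M-V/def2-TZVP//B3LYP-D3(BJ)/def2-SVP in the gas phase. The blind forecast of 22.0 kcal/mol for the barrier in electronic energy above the separated molecules at ωB97M-V/def2-TZVP//B3LYP-D3(BJ)/def2-SVP in the gas phase lies 4.2 kcal/mol under the calculated value.

But where do you start counting? You can start from the separated molecules, or from the complex that they form. That second starting point gives a barrier of 30.0 kcal/mol above the complex of the two partners, in electronic energy at ωB97M-V/def2-TZVP//B3LYP-D3(BJ)/def2-SVP in the gas phase. How far apart do the two zeros lie? Counted from the complex of the two partners the barrier in electronic energy at B3LYP-D3(BJ)/def2-SVP in the gas phase is 6.4 kcal/mol higher than counted from the separated molecules. The depth of the complex is no sharp number here: in a double-zeta basis close partners borrow each other's basis functions, and that lowers both the complex and the transition state by a few kcal/mol against the separated molecules.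

Now keep the geometries and change the method. The barrier in electronic energy above the separated molecules in the gas phase, always with the saddle point and the minima on both sides as optimised at B3LYP-D3(BJ)/def2-SVP, comes to 19.7 kcal/mol at B3LYP-D3(BJ)/def2-SVP, 19.5 kcal/mol at B3LYP-D3(BJ)/6-31G(d), 25.6 kcal/mol at ωB97X-D/6-311+G(d,p) and 26.2 kcal/mol at ωB97M-V/def2-TZVP. What does each change do to the number? With B3LYP-D3(BJ)/def2-SVP as the reference, B3LYP-D3(BJ)/6-31G(d)//B3LYP-D3(BJ)/def2-SVP moves the barrier, counted from the separated molecules, by no more than 0.2 kcal/mol, in electronic energy in the gas phase: the two values count as about the same. Turn to the other comparison: with B3LYP-D3(BJ)/def2-SVP as the reference, ωB97X-D/6-311+G(d,p)//B3LYP-D3(BJ)/def2-SVP gives a barrier, counted from the separated molecules, that is 5.9 kcal/mol higher, in electronic energy in the gas phase.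

And where does the step lead? The step has a reaction energy of -16.9 kcal/mol between the minima at the two ends of the path, in electronic energy at ωB97M-V/def2-TZVP//B3LYP-D3(BJ)/def2-SVP in the gas phase. The same path also carries a reaction energy of -12.2 kcal/mol between the minima at the two ends of the path, in electronic energy at B3LYP-D3(BJ)/def2-SVP in the gas phase. Its two sides show a reaction energy of -24.4 kcal/mol between the separate, relaxed molecules of the two sides, in electronic energy at ωB97M-V/def2-TZVP//B3LYP-D3(BJ)/def2-SVP in the gas phase. The blind forecast of -16.0 kcal/mol for the reaction energy in electronic energy between the separate, relaxed molecules of the two sides at ωB97M-V/def2-TZVP//B3LYP-D3(BJ)/def2-SVP in the gas phase lies 8.4 kcal/mol over the calculated value.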